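`CC(C)(C)[N:5]=[N+:4]=[N-:1].C[C:8]([N+](=O)[O-])=[CH2:9]`

The question: what does a nitro group in place of a methyl group on C8 do to the addition of tert-butyl azide to the alkene, and to the transition state of that addition?

The single change stands on C8: the nitro member carries a nitro group there, the methyl member a methyl group, and in both reactants C8 also bears a further methyl group and a double bond to C9. The nitro member is drawn as `CC(C)(C)[N:5]=[N+:4]=[N-:1].C[C:8]([N+](=O)[O-])=[CH2:9]>>CC(C)(C)[N:5]1[N:4]=[N:1][C@:8](C)([N+](=O)[O-])[CH2:9]1`, the methyl member as `CC(C)(C)[N:5]=[N+:4]=[N-:1].C[C:8](C)=[CH2:9]>>CC(C)(C)[N:5]1[N:4]=[N:1][C:8](C)(C)[CH2:9]1`. The azide has a tert-butyl group on N5, a formal positive charge on N4 and a formal negative charge on N1. Two bonds form in each reaction, N5-C9 and N1-C8, and a ring of five atoms closes in the product, with the tert-butyl group on N5 and the varied group still on C8. C9-C8 drops to a single bond, and N5-N4 drops to a single bond as well. The varied group stands on an atom that takes up a new bond, N1-C8, and next to C9, the carbon end of the new bond N5-C9.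

Three things are open. How far apart do the two barriers lie? How far has each new bond come at the transition state in each member? How evenly do the two bonds form, and where does each reaction end?

Begin with the barrier: energies are given in electronic energy at ωB97M-V/def2-TZVP//B3LYP-D3(BJ)/def2-SVP in the gas phase and a barrier is counted from the separated molecules, unless something else is named. In the calculation, going from the methyl member to the nitro member lowers the barrier in electronic energy above the separated molecules at ωB97M-V/def2-TZVP//B3LYP-D3(BJ)/def2-SVP in the gas phase by 6.9 kcal/mol, from 21.9 kcal/mol to 15.0 kcal/mol.

Now to the transition state of each member, where the reacting atoms form a ring of five atoms in both. The bond orders are of Wiberg's kind, in the IAO basis, at B3LYP-D3(BJ)/def2-SVP. The varied group stands on C8. The bond to ask about now is N1-C8, the one that ends on that carbon. Computed at the two saddle points, the share of its change in bond order that N1-C8 has made at the transition state of the nitro member, 30%, is smaller than that at the transition state of the methyl member, 36%. Then comes N5-C9, which ends on the methylene carbon C9 next door. For this bond, the share of its change in bond order that N5-C9 has made at the transition state of the nitro member, 43%, is larger than that at the transition state of the methyl member, 35%. The pair of new bonds is the next thing to read, and the mean share of their change in bond order that the two forming bonds have made at the transition state of the methyl member, 35%, and that at the transition state of the nitro member, 36%, are about the same. As for the place of the saddle point along the path, the transition state is early in both members.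

How evenly do the two new bonds form in each member? On that measure, the synchronicity at the transition state of the methyl member, 0.98, is larger than that at the transition state of the nitro member, 0.83. Where does each reaction end, once the ring has closed and the separate product stands? For the two products, the reaction energy in electronic energy between the separate, relaxed molecules of the two sides at ωB97M-V/def2-TZVP//B3LYP-D3(BJ)/def2-SVP in the gas phase for the methyl member, -30.5 kcal/mol, and that for the nitro member, -29.6 kcal/mol, are about the same. One further pair of barriers remains: the barrier in electronic energy above the separated molecules at B3LYP-D3(BJ)/def2-SVP in the gas phase for the methyl member, 16.1 kcal/mol, is higher than that for the nitro member, 9.6 kcal/mol.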